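Look at what sits on the reacting atoms in `[CH:3]#[N+:7][S-:5].COC[C:9](c1ncco1)=[O:6]>>COC[C@:9]1(c2ncco2)[S:5][N:7]=[CH:3][O:6]1`. As drawn, from left to right, this step is a 1,3-dipolar cycloaddition of a nitrile sulfide to a carbonyl group. What do you have on the left? One partner, `[CH:3]#[N+:7][S-:5]`, is a chain of three heavy atoms: C3 carries a single hydrogen and a triple bond to N7, N7 bears the formal positive charge, and S5 bears the formal negative charge. The other partner, `COC[C:9](=[O:6])c1ncco1`, is a ketone. Its carbonyl carbon C9 carries a methoxymethyl group and an oxazole ring, bound through the ring carbon between that ring's nitrogen and oxygen. And on the right? The product `COC[C@@:9]1(c2ncco2)[O:6][CH:3]=[N:7][S:5]1` is one neutral molecule with a five-membered ring of C9, S5, N7, C3 and O6. Which bonds are new? Two bonds form: C3-O6 and S5-C9. Which are gone? No bond breaks outright: O6-C9 drops to a single bond, and C3-N7, drawn triple on the left, is a double bond in the ring. Both formal charges are gone as well. C9 now holds four different groups, and the product is drawn as one of its two mirror forms.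

Both levels are run on one set of geometries, from B3LYP-D3(BJ)/def2-SVP; reaction energies are differences between the separate, relaxed molecules of the two sides; all energies are electronic energies in the gas phase. This step's reaction energy reads -26.4 kcal/mol at B3LYP/def2-SVP and -33.0 kcal/mol at B3LYP-D3(BJ)/def2-SVP: the reaction energy shifts by -6.6 kcal/mol. Among the 63 steps counted for this class, the same change of level shifts the reaction energy by -7.3 kcal/mol in the median, by -9.4 kcal/mol to -5.6 kcal/mol in eight of ten; among those counted, this step lies inside that span. For a further step in this class, the reaction energy at B3LYP-D3(BJ)/def2-SVP is estimated as the one at B3LYP/def2-SVP less 7.3 kcal/mol, give or take 2.1 kcal/mol, that span's farthest reach from its median; it is the shift's spread that the margin measures: how near either level comes to the true value is another matter. On this step: -26.4 kcal/mol less 7.3 kcal/mol gives -33.7 kcal/mol; the calculation at B3LYP-D3(BJ)/def2-SVP has -33.0 kcal/mol; 0.7 kcal/mol apart, inside the margin. On the same geometries the more reliable ωB97M-V/def2-TZVP gives this step a reaction energy of -40.3 kcal/mol.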